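The forecaster thought first of a three-membered ring that should want to open. It reasoned that the hydroxymethyl carbon would shift to the neighbouring carbonyl carbon while the ring bond opposite gives way. The forecaster reasoned that the nitrogen lone pair would support the carbon that the migrating group leaves, and that this should keep the cost of the step down. It thought that the carbonyl group would take up the migrating carbon, and that the oxygen would buffer the charge there. The forecaster argued that the release of the ring and the conjugation in the product should help as well, but that reorganising three bonds at once would cost something all the same. From this it guessed a barrier, a transition state of central character, a stretched ring bond and a new bond that would be somewhat longer than the breaking one.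

Let us put the structures on the board ourselves. The reactant is `C[CH:7]1[C:6](=O)[C:3]1(N)[CH2:9]O`, and the product is `C/[CH:7]=[C:3](\N)[C:6](=O)[CH2:9]O`. In the reactant C3, C6 and C7 make up the three-membered ring; C6 carries the carbonyl oxygen, C7 a methyl group, and C3 both the amino group and the hydroxymethyl carbon C9. Between reactant and product C9-C3 breaks, C6-C7 breaks and C9-C6 forms. C3-C7 rises to a double bond. The four reacting atoms C3, C6, C7 and C9 form a ring of four at the transition state.

What do the distances look like at the saddle point? The calculation gives lengths of 2.23 Å for C9-C3 and 1.56 Å for C6-C7 and 1.88 Å for C9-C6 at the transition state. We want to know how much bonding sits behind those distances, and for that we need a convention: bond orders are Wiberg bond orders in the IAO basis and charges are IAO charges, at B3LYP-D3(BJ)/def2-SVP on the data set's geometries. For the bond that the migrating carbon gives up, the calculation finds a bond order of 0.23 for C9-C3 at the transition state, and for the one it makes, a bond order of 0.47 for C9-C6. The ring bond is another matter: the bond order of C6-C7 at the transition state, 0.83, is larger than that of C9-C3, 0.23. The remaining ring bond shows a bond order of 0.97 for C3-C7 at the transition state. As shares of each bond's change: C9-C3 has made 77% of its change in bond order, and C9-C6 has made 49% of its change in bond order. For the ring bond, C6-C7 has made 15% of its change in bond order. Over all three, on average the three forming and breaking bonds stand at 47% of their change in bond order. The charges at the two carbons between which C9 sits come out as 0.12 e on C3 and 0.28 e on C6.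

Now we can ask how high this saddle point stands, and here what follows is electronic energy at B3LYP-D3/TZVP in the gas phase wherever nothing else is named, with each barrier counted from the reactant as the data set optimised it on its own. Bond orders and charges are ours, at B3LYP-D3(BJ)/def2-SVP on the geometries of the RGD1 data set; the energies are that set's own, at B3LYP-D3/TZVP; the set assigned the saddle point to this reaction with a trained classifier, and it reports no path followed from it at a DFT level. The data set lists this step in the opposite direction: the side told here as the reactant is the one that it lists as the product, and the barrier told here is counted from the data set's own energies of the saddle point and of that side. For the step as we have drawn it, the calculation gives a 43.9 kcal/mol barrier in electronic energy at B3LYP-D3/TZVP in the gas phase (above the reactant as the data set optimised it on its own). Between the two sides it gives a reaction energy of -30.7 kcal/mol in electronic energy at B3LYP-D3/TZVP in the gas phase (between the molecules of the two sides, each as the data set optimised it on its own). For the way back it gives a reverse barrier of 74.6 kcal/mol in electronic energy at B3LYP-D3/TZVP in the gas phase (above the product as the data set optimised it on its own).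

That leaves us the comparison, item by item. On the character of the saddle point: the blind forecast that the transition state would be central holds: the saddle point is central. On the ring bond: the blind forecast of 2.05 Å for C6-C7 at the transition state is 0.49 Å longer than the calculated value. On the new bond: the forecast of 2.15 Å for C9-C6 is 0.27 Å longer than the calculated value. On the energy: the blind forecast of 29.0 kcal/mol for the barrier in electronic energy at B3LYP-D3/TZVP in the gas phase (above the reactant as the data set optimised it on its own) lies 14.9 kcal/mol under the calculated value.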